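Which groups sit on or next to the reacting atoms? The reactant is `C[C:1]1=[C:5](C(F)F)[C:9](=[O:3])[C:2](=[O:10])[N:4]1C`, a five-membered ring with one nitrogen atom. N4 carries a methyl group and C2 a carbonyl oxygen, O10. C9, the neighbour of C2 in the ring, carries a second carbonyl oxygen, O3. Next to C9, C5 carries a difluoromethyl group; next to N4, C1 carries a methyl group, and a double bond joins C1 and C5.

What stands on the other side? Two molecules: `C/[C:1]([C:5](C(F)F)=[C:9]=[O:3])=[N:4]\C`, an open chain, and `[C-:2]#[O+:10]`.

As drawn, from left to right, this step is a loss of carbon monoxide from a pyrrole-2,3-dione to an imidoylketene.

Which bonds are gone? N4-C2 breaks and C2-C9 breaks. These are the two ring bonds at C2, so the ring opens and C2 departs with O10 as the carbon monoxide molecule.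

Which bonds are new on the product side? No pair of atoms apart in the reactant becomes bonded. The new bonds are added between atoms already joined: N4-C1 rises to a double bond and C5-C9 rises to a double bond, while C1-C5 drops to a single bond. C2-O10 rises to a triple bond, drawn with a negative formal charge on C2 and a positive one on O10.

Where does the difluoromethyl group end up? It stands on C5, the outer carbon of the ketene, and C9 is the central carbon.

The geometries, the harmonic frequencies and the energies all come from one level, B3LYP-D3(BJ)/def2-SVP in the gas phase; a reaction energy here is the product side's energy less the reactant side's, taken between the separate, relaxed molecules of the two sides; in this class one molecule becomes two.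

This step's reaction energy: 44.6 kcal/mol in electronic energy, 39.9 kcal/mol with zero-point energy; the correction is -4.7 kcal/mol.

The correction is a change in zero-point energy, the energy that every vibration keeps even at absolute zero: two molecules made from one have fewer vibrations together than the one had.

Whatever the class, over 8,144 computed steps in which one molecule becomes two, the largest with 24 non-hydrogen atoms, the corrections have their median at -3.8 kcal/mol; -5.0 kcal/mol to -2.4 kcal/mol holds four in five; for any such step of a class not counted here: take 3.8 kcal/mol off its electronic reaction energy; margin 1.4 kcal/mol.

Counting this class alone, 226 steps give a median correction of -4.8 kcal/mol, four in five between -5.1 kcal/mol and -4.6 kcal/mol; this step's own correction lies inside that range.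

Knowing the class sharpens the estimate: take 4.8 kcal/mol off the electronic reaction energy of a further step to reach the one with zero-point energy, margin 0.3 kcal/mol, as far as that range reaches from the median; the margins told here describe the correction's spread, not the reaction energy's accuracy.

On this step, by the count of molecules alone, 44.6 kcal/mol less 3.8 kcal/mol gives 40.8 kcal/mol, 0.9 kcal/mol from the computed 39.9 kcal/mol: inside the count's margin of 1.4 kcal/mol.

With the class known, 44.6 kcal/mol less 4.8 kcal/mol comes to 39.8 kcal/mol, which leaves 0.1 kcal/mol to the computed 39.9 kcal/mol, inside the class's margin of 0.3 kcal/mol; on this step the class's rule is the closer of the two. For steps of this kind the more reliable ωB97M-V/def2-TZVP puts the electronic reaction energy about 11 kcal/mol lower than B3LYP-D3(BJ)/def2-SVP does, which would make it about +34 kcal/mol for this step.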